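`CCC/[C:8](C)=[S+:7]/[O-:6].C[C:2]#[C:5]Br>>CCC[C@@:8]1(C)[S:7][O:6][C:2](C)=[C:5]1Br`

`C/[C:8](CC#N)=[S+:7]\[O-:6].C[C:2]#[C:5]Br>>C[C@@:8]1(CC#N)[S:7][O:6][C:2](C)=[C:5]1Br`

Each of the two reactions drawn here, read from left to right, is a 1,3-dipolar cycloaddition of a sulfine (a thiocarbonyl oxide) to an alkyne.

Both reactions share one alkyne and one set of reacting atoms. In that alkyne, a bromoalkyne, C5 carries the bromine and C2 a methyl group. In each sulfine, C8 is double-bonded to S7 and S7 is single-bonded to O6, with a formal positive charge on S7 and a formal negative charge on O6. C8 also carries a methyl group in both members. Two bonds form: C8-C5 and O6-C2. Neither reaction is drawn with a bond breaking outright: C8-S7 drops to a single bond, and C5-C2 is a triple bond in the alkyne and a double bond in the product. The one group changed is the second substituent on C8: the propyl member has a propyl group there, and the cyanomethyl member a cyanomethyl group, whose cyano group stands one methylene away from C8. The changed group therefore sits directly on an atom that gains a bond. Each product is a neutral five-membered ring of C8, S7, O6, C2 and C5, in which C8 is a stereocentre.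

The zero of both barriers is the separated molecules; the geometries come from B3LYP-D3(BJ)/def2-SVP for both levels; at 1.0 kcal/mol or less a gap counts as too close to call; every barrier below is an electronic energy in the gas phase.

At B3LYP-D3(BJ)/def2-SVP the barrier is 12.7 kcal/mol for the propyl member and 12.3 kcal/mol for the cyanomethyl member; with 0.4 kcal/mol between the two, the barriers are too close to call.

For the propyl member the barrier at B3LYP-D3(BJ)/def2-TZVP is 20.3 kcal/mol, for the cyanomethyl member it is 19.2 kcal/mol, a gap of 1.1 kcal/mol with the cyanomethyl member as the lower.

The propyl member's barrier moves by +7.6 kcal/mol from B3LYP-D3(BJ)/def2-SVP to B3LYP-D3(BJ)/def2-TZVP, the cyanomethyl member's by +6.9 kcal/mol; the gap, the cyanomethyl member's barrier less the propyl member's, goes from -0.4 kcal/mol to -1.1 kcal/mol: a move of 0.7 kcal/mol.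

Taking the counted pairs of the class together, 562 pairs of 457 reactions, a single barrier moves by a median of 8.1 kcal/mol, the gap of a pair by a median of 0.6 kcal/mol, signs left aside; eight of ten gaps stay within 1.0 kcal/mol; 276 of the pairs have a gap that is called at B3LYP-D3(BJ)/def2-SVP: at B3LYP-D3(BJ)/def2-TZVP the order is kept in 217 of these, turned round in none and too close to call in 59; the count takes in this pair too.

Where a further pair of the class comes in, take the gap at B3LYP-D3(BJ)/def2-SVP as the estimate of the gap at B3LYP-D3(BJ)/def2-TZVP, usually to within 1.0 kcal/mol; a single barrier is another matter: its median move, 8.1 kcal/mol, is at least twice the gap's, 0.6 kcal/mol; none of these numbers says how accurate either level is.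

For this pair the gap's move is 0.7 kcal/mol: within the 1.0 kcal/mol that covers eight cases of ten; and an order that cannot be called at B3LYP-D3(BJ)/def2-SVP is called at B3LYP-D3(BJ)/def2-TZVP: the lower barrier is the cyanomethyl member's.

How often such an estimate holds was counted on some computed cases of the class; for further cases it may hold less often.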